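`C[CH2:4][S:9][S@:7](Cc1ccccc1)=[O:8]`

A: The ring in which the bonds change holds five atoms at the saddle point: H4, C4, S9, S7 and O8. The reaction as drawn is `C[CH2:4][S:9][S@:7](Cc1ccccc1)=[O:8]>>C[CH:4]=[S:9].c1ccc(C[S:7][OH:8])cc1`.

B: What hangs on those atoms outside the ring?

A: C4 carries a methyl group and S7 carries a benzyl group. One molecule stands on the left and two on the right, `CC=S` and `OSCc1ccccc1`.

B: Which bonds change, read from the drawing alone?

A: H4-O8 forms, H4-C4 breaks and S9-S7 breaks. C4-S9 rises to a double bond and S7-O8 drops to a single bond.

The step drawn here, read from left to right, is a syn elimination of a thiosulfinate over five centres, giving a thiocarbonyl compound and a sulfenic acid.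

B: Where do the structures for this step come from?

A: The saddle point and the minima on both sides were optimised at B3LYP-D3(BJ)/def2-SVP. Two further levels, M06-2X/6-31G(d) and M06-2X/def2-TZVP, are single points on those geometries.

B: So how high is the barrier for this step, and how far does the number differ from level to level?

A: Let us take the shifts ahead of the barriers. What follows is electronic energy at B3LYP-D3(BJ)/def2-SVP in the gas phase, with each barrier counted from the reactant at its lowest located minimum, wherever nothing else is named.

B: Start with the level on the small basis set. What does it do?

A: Set against B3LYP-D3(BJ)/def2-SVP, M06-2X/6-31G(d)//B3LYP-D3(BJ)/def2-SVP raises the barrier, counted from the reactant at its lowest located minimum, by 5.5 kcal/mol; both barriers are in electronic energy in the gas phase.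

B: And the remaining level?

A: Set against B3LYP-D3(BJ)/def2-SVP, M06-2X/def2-TZVP//B3LYP-D3(BJ)/def2-SVP raises the barrier, counted from the reactant at its lowest located minimum, by 9.7 kcal/mol; both barriers are in electronic energy in the gas phase.

B: Now the barriers themselves, please, level by level.

A: One set of structures, the saddle point and the minima on both sides as optimised at B3LYP-D3(BJ)/def2-SVP, gives a barrier in electronic energy above the reactant at its lowest located minimum in the gas phase of 18.1 kcal/mol at B3LYP-D3(BJ)/def2-SVP, 23.6 kcal/mol at M06-2X/6-31G(d) and 27.8 kcal/mol at M06-2X/def2-TZVP.

B: What about the two sides of the step, taken as separate molecules?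

A: For the thiocarbonyl compound and the sulfenic acid against the reactant, the calculation has a 17.6 kcal/mol reaction energy at B3LYP-D3(BJ)/def2-SVP in the gas phase, in electronic energy, between the separate, relaxed molecules of the two sides. The same pair of sides comes out with a 15.0 kcal/mol reaction energy at M06-2X/6-31G(d)//B3LYP-D3(BJ)/def2-SVP in the gas phase, in electronic energy, between the separate, relaxed molecules of the two sides. On the remaining level the entry for the step is a 20.1 kcal/mol reaction energy at M06-2X/def2-TZVP//B3LYP-D3(BJ)/def2-SVP in the gas phase, in electronic energy, between the separate, relaxed molecules of the two sides.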